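The first thing I look at on a drawing like this is what hangs on the reacting atoms. The dipole is `COC(=O)C[N+:5](=[CH2:9])[O-:6]`. Its C9 is a bare methylene end, double-bonded to the positively charged N5, and O6 carries the negative charge on that same nitrogen. N5 also bears a methylene group that leads on to a methyl ester, so the ester touches neither reacting end. The alkene is `CO[CH:3]=[CH2:1]`. Here C1 is a bare methylene end, and C3 carries the methoxy group.

Each end of the dipole has to find an end of the alkene, and there are two ways to match them. One way is `COC(=O)C[N+:5](=[CH2:9])[O-:6].CO[CH:3]=[CH2:1]>>COC(=O)C[N:5]1[CH2:9][C@@H:3](OC)[CH2:1][O:6]1`. There C9-C3 forms and O6-C1 forms, which puts the substituted carbon at carbon. The other way is `COC(=O)C[N+:5](=[CH2:9])[O-:6].CO[CH:3]=[CH2:1]>>COC(=O)C[N:5]1[CH2:9][CH2:1][C@@H:3](OC)[O:6]1`. There C9-C1 forms and O6-C3 forms, which puts the substituted carbon at oxygen. Either way, C9-N5 drops to a single bond, C3-C1 drops to a single bond, and the reacting atoms form a ring of five atoms at the transition state. Each matching then goes by two names, exo and endo, and the two members of a pair differ in the shape of the transition state. That makes four rival paths: the exo substituted carbon at carbon path leads to `COC(=O)CN1C[C@@H](OC)CO1`, the endo substituted carbon at carbon path to `COC(=O)CN1C[C@H](OC)CO1`, the exo substituted carbon at oxygen path to `COC(=O)CN1CC[C@@H](OC)O1` and the endo substituted carbon at oxygen path to `COC(=O)CN1CC[C@H](OC)O1`. The exo and endo products drawn for each matching are mirror images, and each path gives both enantiomers.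

The forecaster reasoned that the methoxy group would push electron density onto C1. It reasoned that C9 would be the most electrophilic site of the dipole, and that joining C9 to C1 would pair the best donor site with the best acceptor site. The product of that matching should also gain stabilization from a carbon flanked by two oxygens. Both paths with the substituted carbon at oxygen should therefore lie below both paths with the substituted carbon at carbon. The forecaster reasoned that an endo methoxy group would tuck toward the group on nitrogen with no strong orbital reward. Each exo path should then lie slightly below its endo partner.

What follows is electronic energy at ωB97M-V/def2-TZVP on geometries from B3LYP-D3(BJ)/def2-SVP in the gas phase, with each barrier counted from the separated molecules, wherever nothing else is named. The blind forecast that the barriers would rise in the order the exo substituted carbon at oxygen path, the endo substituted carbon at oxygen path, the exo substituted carbon at carbon path and the endo substituted carbon at carbon path does not hold: in rising order of the barrier in electronic energy above the separated molecules at ωB97M-V/def2-TZVP//B3LYP-D3(BJ)/def2-SVP in the gas phase: the endo substituted carbon at oxygen path, 9.0 kcal/mol, and the exo substituted carbon at oxygen path, 9.9 kcal/mol, about the same; the endo substituted carbon at carbon path, 16.6 kcal/mol; the exo substituted carbon at carbon path, 17.9 kcal/mol.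

Start with the two oxygen-side paths. The barrier in electronic energy above the separated molecules at ωB97M-V/def2-TZVP//B3LYP-D3(BJ)/def2-SVP in the gas phase of the endo substituted carbon at oxygen path and that of the exo substituted carbon at oxygen path lie 0.9 kcal/mol apart, which counts as about the same. The endo substituted carbon at oxygen path and the exo substituted carbon at oxygen path lie too close to name a winner. Across the fork, with endo on both sides, the barrier in electronic energy above the separated molecules at ωB97M-V/def2-TZVP//B3LYP-D3(BJ)/def2-SVP in the gas phase of the endo substituted carbon at oxygen path lies 7.6 kcal/mol below that of the endo substituted carbon at carbon path. Beside the exo substituted carbon at carbon path, the barrier in electronic energy above the separated molecules at ωB97M-V/def2-TZVP//B3LYP-D3(BJ)/def2-SVP in the gas phase of the endo substituted carbon at oxygen path lies 8.9 kcal/mol below that of the exo substituted carbon at carbon path.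

Now to the transition states, one path at a time. Bond orders are Wiberg bond orders in the IAO basis, at B3LYP-D3(BJ)/def2-SVP. The exo substituted carbon at carbon path joins C9 to C3 and O6 to C1. C9-C3 has covered 45% of the way to its product bond order at the transition state of the exo substituted carbon at carbon path, and O6-C1 has covered 40% of the way to its product bond order. The two forming bonds have made 42% of their change in bond order on average, and the transition state of the exo substituted carbon at carbon path is central.

Its endo partner makes the same two bonds. C9-C3 has covered 42% of the way to its product bond order at the transition state of the endo substituted carbon at carbon path, and O6-C1 has covered 36% of the way to its product bond order. The two forming bonds have made 39% of their change in bond order on average, and the transition state of the endo substituted carbon at carbon path is early.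

On the oxygen side the pairing changes, with C9 joined to C1 and O6 joined to C3. C9-C1 has covered 40% of the way to its product bond order at the transition state of the exo substituted carbon at oxygen path, and O6-C3 has covered 25% of the way to its product bond order. The two forming bonds have made 32% of their change in bond order on average, and the transition state of the exo substituted carbon at oxygen path is early.

The endo path on that side makes the same two bonds. C9-C1 has covered 41% of the way to its product bond order at the transition state of the endo substituted carbon at oxygen path, and O6-C3 has covered 27% of the way to its product bond order. The two forming bonds have made 34% of their change in bond order on average, and the transition state of the endo substituted carbon at oxygen path is early.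

How evenly do the two new bonds come on across the series? Set side by side, in rising order of the synchronicity at the transition state: the exo substituted carbon at oxygen path, 0.78, and the endo substituted carbon at oxygen path, 0.79, about the same; the endo substituted carbon at carbon path, 0.93, and the exo substituted carbon at carbon path, 0.94, about the same.

Does the share of bond change made at the transition state go along with the barrier here?

Among the four paths, in every pair that differs in both, the lower barrier in electronic energy above the separated molecules at ωB97M-V/def2-TZVP//B3LYP-D3(BJ)/def2-SVP in the gas phase goes with the smaller mean share of their change in bond order that the two forming bonds have made at the transition state; in two further pairs the barrier differs though that share does not.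

Now the reaction energies. As computed, in rising order of the reaction energy in electronic energy between the separate, relaxed molecules of the two sides at ωB97M-V/def2-TZVP//B3LYP-D3(BJ)/def2-SVP in the gas phase: the endo substituted carbon at oxygen path, -42.5 kcal/mol, and the exo substituted carbon at oxygen path, -41.6 kcal/mol, about the same; the endo substituted carbon at carbon path, -32.9 kcal/mol, and the exo substituted carbon at carbon path, -32.9 kcal/mol, about the same. The oxygen-side paths give the same racemic product, so the gap between their reaction energies can only come from the conformers computed.

Does the reaction energy go along with the barrier here?

Among the four paths, in every pair that differs in both, the lower barrier in electronic energy above the separated molecules at ωB97M-V/def2-TZVP//B3LYP-D3(BJ)/def2-SVP in the gas phase goes with the lower reaction energy between the separate, relaxed molecules of the two sides; in one further pair the barrier differs though the reaction energy does not.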